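Which bonds change in the step `C[C@@H:3]1[NH:9][C:6](=O)[CH2:7]1>>C[CH:3]=[CH2:7].O=[C:6]=[NH:9]`, and what barrier does the calculation give for it? The ring of atoms in which the bonds change has four members at the saddle point: C3, N9, C6 and C7. This step is classed by the bonds that change in it: a carbon-carbon bond breaks, a carbon-nitrogen bond breaks, a carbon-carbon single bond becomes a double bond and a carbon-nitrogen single bond becomes a double bond; the other members are steps that start from one molecule, taken from two public data sets and computed anew, that share this pattern. For the class it counts which bonds change and which of them share an atom, nothing else in the molecule; no member has more than 9 non-hydrogen atoms.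

The reactant `C[C@H:3]1[CH2:7][C:6](=O)[NH:9]1` is a beta-lactam, a cyclic amide. C3 is a stereocentre: it bears a methyl group and one hydrogen, and it is joined to N9 and to C7. N9 bears one hydrogen and links C3 to C6. C6 is the amide carbonyl carbon, with its oxygen outside the ring, and it is joined to C7, a methylene carbon bonded to C3. C3-N9 breaks and C7-C6 breaks, and these two bonds share no atom. The ring opens into two molecules. In propene, `[CH2:7]=[CH:3]C`, C3-C7 rises to a double bond; C3 bears the methyl group and one hydrogen and is no longer a stereocentre, and C7 is the terminal methylene end. In isocyanic acid, `[NH:9]=[C:6]=O`, C6-N9 rises to a double bond; C6 now bears two double bonds, one to N9 and one to oxygen, and N9 bears its one hydrogen.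

The two barriers are taken from the minimum at the reactant end of the path; one level serves throughout, B3LYP-D3(BJ)/def2-SVP in the gas phase, for geometries and harmonic frequencies too; in this class one molecule passes through the saddle point. To the electronic barrier is added the change in zero-point energy, the energy that a molecule's vibrations keep even at absolute zero. With zero-point energy the barrier of this step reads 46.8 kcal/mol, in electronic energy 49.7 kcal/mol: they differ by the correction, -2.9 kcal/mol. Counted over 77 of the class's steps, the correction has a median of -3.1 kcal/mol; the middle four fifths reach from -3.9 kcal/mol to -1.9 kcal/mol; the step told here lies inside that range. On a further step of the class take 3.1 kcal/mol off the electronic barrier and keep a margin of 1.2 kcal/mol: that held in at least four of five counted steps. For this step the median correction gives 46.6 kcal/mol, the computed barrier 46.8 kcal/mol: a gap of 0.2 kcal/mol, inside the margin.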